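Drawn as `[CH:7]#[CH:1].COCO[BH:9]OCOC>>COCO[B:9](OCOC)[CH:7]=[CH2:1]`, the reacting boron B9 carries H9 and two methoxymethoxy groups, each bound through its oxygen; two oxygens sit directly on boron, and each leads on to a methylene and then a methoxy end. The other molecule is ethyne, `[CH:7]#[CH:1]`: C7 and C1 are joined by a triple bond and each carries one hydrogen of its own, with no further group on or next to either carbon. The two carbons are alike as drawn, and the labels tell them apart. As drawn, from left to right, this step is a hydroboration of an alkyne by a free monomeric borane, boron and hydrogen adding to one side over four centres. Three drawn bonds are at stake. C7-B9 forms, giving boron a carbon substituent. B9-H9 breaks, and H9 ends up on the other carbon, where C1-H9 forms. In the product `[CH2:1]=[CH:7][B:9](OCOC)OCOC`, C7 bears boron and one hydrogen, C1 bears two hydrogens, and the link between them is drawn as a double bond. Barriers from the separated molecules, in electronic energy, in the gas phase, on geometries optimised at B3LYP-D3(BJ)/def2-SVP. This step's barrier reads 29.5 kcal/mol at M06-2X/def2-TZVP and 29.3 kcal/mol at ωB97M-V/def2-TZVP, a move by -0.2 kcal/mol. That move has a median of -0.5 kcal/mol in its class (67 steps computed alike) and runs from -1.3 kcal/mol to -0.2 kcal/mol in eight of ten: this step lies at the upper edge of that span. The class's median move is small, -0.5 kcal/mol, so it is the allowance that counts; for a next step of this class computed alike, add the class's median to its barrier at M06-2X/def2-TZVP and allow 0.8 kcal/mol either way for the barrier at ωB97M-V/def2-TZVP: eight of ten or more of the counted steps lay inside. This step's own barriers, 29.5 kcal/mol at M06-2X/def2-TZVP and 29.3 kcal/mol at ωB97M-V/def2-TZVP, differ by 0.2 kcal/mol; with the median added the sum reads 29.0 kcal/mol and misses by 0.3 kcal/mol: within the allowance; for this one step adding the median widens the miss. The 67 steps counted include this step.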